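Let us put on the board what the forecaster could see: the reactant `C[CH:9]([C:8](=[O:6])[NH2:3])[CH3:4]`, the products `[CH4:4]` and `[H]/[N:3]=[C:8]1\[O:6][C@@H:9]1C`, the list of bonds that change, and the method. It could see no length, no bond order and no energy of the calculation.

The drawing itself says this. The methyl carbon C4 sits on C9, and H3 sits on the amide nitrogen N3. Between reactant and product C4-C9 breaks and N3-H3 breaks, while C4-H3 forms to give methane and C9-O6 forms. The second product has a ring of three atoms, made of C8, O6 and C9, with N3 doubly bonded to C8 outside it.

Now the reasoning. The forecaster reasoned that an unactivated carbon-carbon single bond has to break while the methyl carbon reaches across to a hydrogen on nitrogen. It thought that nothing would stabilise the departing methyl group, and that C9 would offer no help to speak of. The barrier for such a loss of methane should therefore be very high, in the forecaster's view. On the geometry, the forecaster argued that the methyl group would have to detach and swing toward H3 before the hydrogen could move, so that C4-C9 should be largely broken at the saddle point. The forecaster pictured the detached methyl group as a very strong base that would take the proton at small further cost, so N3-H3 should be only a little stretched at the energy maximum. The forecaster judged that the extensively broken carbon-carbon bond and a costly product side would outweigh the hydrogen transfer, and it concluded that the transition state would be late.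

The saddle point and the energies at B97-D3/def2-mSVP are those of the data set of Grambow, Pattanaik and Green: electronic energies in the gas phase, each side as the set optimised it, the molecules of a side together as one complex. The set checked that the motion of the imaginary mode fits the bonds that change and reports no path followed down from the saddle point. Bond orders (Wiberg, IAO basis) and IAO charges are ours, at B3LYP-D3(BJ)/def2-SVP on the set's geometries, as is any energy named at that level.

We begin with the shape. At the saddle point the reacting atoms form a ring of six atoms, and the optimised structure carries a single imaginary frequency of 1204i cm-1. For the carbon-carbon bond we set two pictures side by side: C4-C9 measuring 1.54 Å in the reactant, and C4-C9 measuring 2.21 Å at the transition state. On that distance, the forecast of 2.40 Å for C4-C9 is 0.19 Å longer than the calculated value. The bond from nitrogen to hydrogen comes next, with N3-H3 measuring 1.01 Å in the reactant and N3-H3 measuring 1.48 Å at the transition state. The forecast of 1.15 Å for N3-H3 is 0.33 Å shorter than the calculated value.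

The two new bonds complete the ring. The saddle point shows C4-H3 measuring 1.27 Å and C9-O6 measuring 2.20 Å. In bond orders, the bond order of C9-O6 at the transition state, 0.22, is smaller than that of C4-H3, 0.54. What happens to the charge on the methyl carbon? We find -0.38 e on C4 in the reactant and -0.58 e on C4 at the transition state.

How high is all this? The two sides differ by a reaction energy of 49.2 kcal/mol. For the back reaction there is a reverse barrier above the products' complex that comes to 39.4 kcal/mol. In the forward direction the calculation gives a barrier of 88.6 kcal/mol above the reactant. Against that number, the blind forecast of 105.0 kcal/mol for the barrier lies 16.4 kcal/mol over the calculated value.

That leaves the question of how far each bond has come. For the two breaking bonds: N3-H3 stands at 67% of its change in bond order at the transition state, and C4-C9 stands at 63% of its change in bond order. For the two forming bonds: C4-H3 stands at 56% of its change in bond order, and C9-O6 stands at 21% of its change in bond order. On average the four forming and breaking bonds stand at 52% of their change in bond order. As to where the saddle point stands, the blind forecast that the transition state would be late does not hold: this is a central transition state. A second calculation, at the more reliable ωB97M-V/def2-TZVP//B3LYP-D3(BJ)/def2-SVP, gives this step a forward barrier of 99.5 kcal/mol.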